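Which groups sit on or next to the reacting atoms of `C[CH:9]=[C:5]=O.C1CO[CH:7]=[CH:8]C1>>C[C@@H:9]1[C:5](=O)[C@H:8]2CCCO[C@@H:7]12`?

As drawn, from left to right, this step is a [2+2] cycloaddition of a ketene with an alkene to a cyclobutanone.

In the ketene `C[CH:9]=[C:5]=O`, C9 bears a methyl group and one hydrogen and is joined by a double bond to C5. C5 bears no hydrogen and carries the ketene oxygen. In the alkene `C1CO[CH:7]=[CH:8]C1`, C7 and C8 are the two ends of the ring double bond, each with one hydrogen. C7 is bonded to the ring oxygen, and C8 to a ring methylene group. Three methylene groups in a row link C8 to that oxygen, which closes a six-membered ring.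

Which bonds change between the labelled atoms? Two bonds form: C9-C7 and C5-C8. C9-C5 drops to a single bond, and C8-C7 drops to a single bond.

What is new in the product `C[C@@H:9]1[C:5](=O)[C@H:8]2CCCO[C@@H:7]12`? A four-membered ring of C9, C5, C8 and C7 now shares C8-C7 with the six-membered ring. C5 is a ketone carbon bonded to C9 and C8. C9 bears the methyl group, one hydrogen and the new bond to C7, and all three of C9, C7 and C8 are drawn as stereocentres.

Geometries from B3LYP-D3(BJ)/def2-SVP; on them electronic energies in the gas phase, barriers from the separated molecules. This step's barrier is 15.5 kcal/mol at B3LYP-D3(BJ)/def2-SVP and 18.5 kcal/mol at B3LYP-D3(BJ)/def2-TZVP: it moves by +3.0 kcal/mol. Of its class 76 steps are computed alike: for them that move has a median of +2.8 kcal/mol, and eight of ten lie between +2.0 kcal/mol and +4.0 kcal/mol: this step lies inside that span. The rule to carry over to a next step of this class computed alike: barrier at B3LYP-D3(BJ)/def2-SVP plus the class's median gives the barrier at B3LYP-D3(BJ)/def2-TZVP, within 1.2 kcal/mol for eight of ten or more of the steps counted. With nothing added this step's barriers at B3LYP-D3(BJ)/def2-SVP and at B3LYP-D3(BJ)/def2-TZVP lie 3.0 kcal/mol apart; once the median is added the distance is 0.2 kcal/mol (the sum: 18.3 kcal/mol): within the allowance. This step is itself among the 76 steps counted.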